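`C[N+:4]([B-:9](F)(F)[CH2:6][C:7](c1ccccc1Cl)=[CH2:8])=[CH2:3]>>C[N:4]([B:9](F)F)[CH2:3][CH2:8][C:7](c1ccccc1Cl)=[CH2:6]`

`C[N+:4]([B-:9](F)(F)[CH2:6][C:7](c1c(F)c(F)c(F)c(F)c1F)=[CH2:8])=[CH2:3]>>C[N:4]([B:9](F)F)[CH2:3][CH2:8][C:7](c1c(F)c(F)c(F)c(F)c1F)=[CH2:6]`

Taken from left to right as drawn, each of the two reactions is a transfer of the allyl group from boron to the imine carbon within the adduct of an allylborane with an imine, over a ring of six, giving an aminoborane.

The 2-chlorophenyl member and the pentafluorophenyl member each start from one molecule and end in one molecule, and each has the same reacting skeleton: N4, C3, B9, C6, C7 and C8, with a methyl group on N4 and two fluorines on B9. On the left-hand side N4 carries a positive charge and B9 a negative one. There N4 is double-bonded to the methylene carbon C3 and single-bonded to B9, and B9 also holds C6. C6 is joined to C7, and C7 is double-bonded to the methylene end C8. On the right-hand side both formal charges are gone, with a neutral nitrogen bonded to a neutral boron.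

The new bond is C8-C3, so a chain runs from N4 through C3 and C8 to C7. The C6-B9 bond is lost, which leaves C6 as a methylene end on C7. N4-C3 drops to a single bond, C8-C7 drops to a single bond, and C7-C6 rises to a double bond.

The one group that is changed is the aromatic ring on C7: a 2-chlorophenyl group in the 2-chlorophenyl member, a pentafluorophenyl group in the pentafluorophenyl member. On each side it sits directly on C7, an atom whose bonds change. Its chlorine or its five fluorines stand further off, on carbons of that ring.

A difference of 1.0 kcal/mol or less is too close to call; above that, the lower reaction energy is the more negative or less positive one; one definition serves both members: right-hand side less left-hand side, taken between the reactant and the product, each at its lowest located minimum; the reaction energies compared come from the single level B3LYP-D3(BJ)/def2-SVP, for the gas phase; reactants and products keep the structures optimised at B3LYP-D3(BJ)/def2-SVP, where their harmonic frequencies are computed as well; in the free energies the temperature is 298.15 K and each molecule is an ideal gas at 1 atm.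

In electronic energy the reaction energy of the 2-chlorophenyl member is -24.7 kcal/mol and that of the pentafluorophenyl member -23.8 kcal/mol: too close to call, the difference being 0.9 kcal/mol.

In free energy, -23.1 kcal/mol is computed as the reaction energy of the 2-chlorophenyl member, -21.6 kcal/mol as that of the pentafluorophenyl member; the two differ by 1.5 kcal/mol, with the 2-chlorophenyl member the lower.

The difference, the pentafluorophenyl member's reaction energy less the 2-chlorophenyl member's, is what a formal exchange would cost or give: the pentafluorophenyl member's reaction forwards together with the 2-chlorophenyl member's backwards.

The shifts from electronic energy to free energy are +1.6 kcal/mol (the 2-chlorophenyl member) and +2.2 kcal/mol (the pentafluorophenyl member); the difference between the two changes by 0.6 kcal/mol, from +0.9 kcal/mol to +1.5 kcal/mol.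

Within the class (182 counted pairs from 134 reactions), 0.5 kcal/mol is the median size of a difference's change, 1.7 kcal/mol that of a reaction energy's shift; in eight pairs out of ten the change is 0.9 kcal/mol or less; 102 pairs can be ranked in electronic energy, and in free energy the ranking is unchanged in 87, reversed in none and lost, as too close, in 15; this pair was itself counted for the class.

For a pair of the class that was not counted, carry the difference in electronic energy over unchanged; eight times out of ten the difference in free energy lies within 0.9 kcal/mol of that; in 87 of the 102 ranked pairs the lower member stays the same; single reaction energies are shifted at least twice as much, 1.7 kcal/mol against 0.5 kcal/mol in the median; the accuracy of the harmonic treatment is not what these counts test.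

Carried over unchanged, this pair's difference would be off by 0.6 kcal/mol, within the 0.9 kcal/mol allowed; and a ranking is possible in free energy (the 2-chlorophenyl member lower) but not in electronic energy.

How often such an estimate holds was counted on some computed cases of the class; for further cases it may hold less often.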